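`Br[C:8]([CH:9]=[CH2:6])=[CH2:7].O=C[CH:3]=[CH2:4]`

Student: If a paper quotes one barrier for this cycloaddition, how far does that number depend on the level it was taken at?

Tutor: Start with the ring of atoms in which the bonds change. At the saddle point the reacting atoms C3, C4, C7, C8, C9 and C6 form a ring of six atoms, in the endo arrangement, with the diene s-cis. The diene is `Br[C:8]([CH:9]=[CH2:6])=[CH2:7]`, with bromine on C8, and its partner is `O=C[CH:3]=[CH2:4]`, where C3 bears the aldehyde group. Read the changes off the drawings. C6-C3 forms and C7-C4 forms, so two new bonds tie the ends of the diene to the alkene carbons. C6-C9 drops to a single bond, C8-C7 drops to a single bond, and C3-C4 drops to a single bond. C9-C8 rises to a double bond. What remains is `O=C[C@H:3]1[CH2:6][CH:9]=[C:8](Br)[CH2:7][CH2:4]1`, a cyclohexene with bromine on its double bond.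

Now the energies need a convention. Here the level is B3LYP-D3(BJ)/def2-SVP in the gas phase and the energies are given in electronic energy, unless something else is named; a barrier is counted from the separated molecules. The saddle point and the minima on both sides were optimised at that level, and each other level is a single point on those geometries.

How high is the climb at the geometry's own level? The optimised structures yield a 9.6 kcal/mol barrier in electronic energy above the separated molecules at B3LYP-D3(BJ)/def2-SVP in the gas phase. What does the whole step release there? The calculation finds a reaction energy in electronic energy between the separate, relaxed molecules of the two sides at B3LYP-D3(BJ)/def2-SVP in the gas phase that comes to -46.7 kcal/mol.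

Next, keep the name of the functional and go through the other basis sets. With the dispersion term kept, the single points on those geometries give a 9.2 kcal/mol barrier in electronic energy above the separated molecules at B3LYP-D3(BJ)/6-31G(d)//B3LYP-D3(BJ)/def2-SVP in the gas phase. Against the starting value, in electronic energy in the gas phase, the change from B3LYP-D3(BJ)/def2-SVP to B3LYP-D3(BJ)/6-31G(d)//B3LYP-D3(BJ)/def2-SVP moves the barrier, counted from the separated molecules, by 0.4 kcal/mol, which counts as about the same. What comes out with the same basis set and the dispersion term left off? The answer is an 18.0 kcal/mol barrier in electronic energy above the separated molecules at B3LYP/6-31G(d)//B3LYP-D3(BJ)/def2-SVP in the gas phase. Here, in electronic energy in the gas phase, the change from B3LYP-D3(BJ)/def2-SVP to B3LYP/6-31G(d)//B3LYP-D3(BJ)/def2-SVP raises the barrier, counted from the separated molecules, by 8.4 kcal/mol. Its energy balance is a reaction energy in electronic energy between the separate, relaxed molecules of the two sides at B3LYP/6-31G(d)//B3LYP-D3(BJ)/def2-SVP in the gas phase that comes to -39.4 kcal/mol.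

Then comes the triple-zeta basis set, where three levels stand side by side. One of them gives a 13.5 kcal/mol barrier in electronic energy above the separated molecules at B3LYP-D3(BJ)/def2-TZVP//B3LYP-D3(BJ)/def2-SVP in the gas phase. For it, in electronic energy in the gas phase, the change from B3LYP-D3(BJ)/def2-SVP to B3LYP-D3(BJ)/def2-TZVP//B3LYP-D3(BJ)/def2-SVP raises the barrier, counted from the separated molecules, by 3.9 kcal/mol. What do the two remaining levels do with the same structures? For one of them, in electronic energy in the gas phase, the change from B3LYP-D3(BJ)/def2-SVP to PBE0-D3(BJ)/def2-TZVP//B3LYP-D3(BJ)/def2-SVP raises the barrier, counted from the separated molecules, by 1.1 kcal/mol. For the other, in electronic energy in the gas phase, the change from B3LYP-D3(BJ)/def2-SVP to ωB97X-D/def2-TZVP//B3LYP-D3(BJ)/def2-SVP raises the barrier, counted from the separated molecules, by 7.4 kcal/mol.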